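A: The forecaster saw the two drawn structures, `[H]/N=[CH:1]\[C@H:4](C)C/[C:6](N)=[N:9]/N` and `[H]/N=C\N(N)[C@]1(N)C[C@H]1C`, the list of bonds that change, the level and the medium. It saw no number of the calculation.

B: What do the drawings themselves say?

A: In the reactant C1 is bonded to C4, and C6 is doubly bonded to N9. In the product C1 sits on N9, and C4 and C6 share a three-membered ring with the methylene carbon. Between the two pictures C4-C1 breaks, C1-N9 forms, C4-C6 forms, and C6-N9 drops to a single bond.

B: How did the forecaster get from there to a barrier?

A: The forecaster reasoned that breaking an ordinary carbon-carbon single bond should cost a great deal. It thought that the return would be only a carbon-nitrogen single bond and a cyclopropane. The forecaster argued that the imine nitrogen on C1 could steady positive charge on the migrating carbon, and that the amino groups should make N9 a fair nucleophile. It reasoned that these helps would keep the barrier from being extreme.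

B: And the look of the transition state?

A: The forecaster expected the product to lie above the reactant. It concluded that the transition state should therefore be late. It pictured C4-C1 as largely broken and expected C1-N9 to be only partly made.

B: Then the geometry. What does the saddle point look like?

A: The reacting atoms form a ring of four atoms, and the calculation gives C4-C6 at 2.19 Å and C1-N9 at 1.48 Å and C4-C1 at 2.40 Å at the transition state.

B: Before bond orders, a definition.

A: Here by bond order is meant the Wiberg bond order in the IAO basis, by charge the IAO charge, at B3LYP-D3(BJ)/def2-SVP on the data set's geometries. The calculation gives a bond order of 0.91 for C1-N9 at the transition state and a bond order of 0.25 for C4-C1. For the ring closure it gives a bond order of 0.29 for C4-C6.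

B: How far has each bond come?

A: On the migration: C1-N9 has made 82% of its change in bond order, and C4-C1 has made 75% of its change in bond order. On the ring closure: C4-C6 has made 31% of its change in bond order. Over all three, the three forming and breaking bonds have made 63% of their change in bond order on average.

B: Now the energies. By which convention?

A: In what comes next, barriers are counted from the reactant as the data set optimised it on its own; unless something else is named they are given in electronic energy, in the gas phase, at B3LYP-D3/TZVP. Bond orders and charges are ours, at B3LYP-D3(BJ)/def2-SVP on the geometries of the RGD1 data set; the energies are that set's own, at B3LYP-D3/TZVP; the set assigned the saddle point to this reaction with a trained classifier, and it reports no path followed from it at a DFT level. The calculation gives a 79.5 kcal/mol barrier in electronic energy at B3LYP-D3/TZVP in the gas phase (above the reactant as the data set optimised it on its own).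

B: And the two sides against each other?

A: The calculation gives a 20.0 kcal/mol reaction energy in electronic energy at B3LYP-D3/TZVP in the gas phase (between the molecules of the two sides, each as the data set optimised it on its own). For the back reaction it gives a reverse barrier in electronic energy at B3LYP-D3/TZVP in the gas phase (above the product as the data set optimised it on its own) that comes to 59.4 kcal/mol.

B: Then item by item. The barrier?

A: On the barrier: the blind forecast of 58.0 kcal/mol for the barrier in electronic energy at B3LYP-D3/TZVP in the gas phase (above the reactant as the data set optimised it on its own) lies 21.5 kcal/mol under the calculated value.

B: The forming bond?

A: On C1-N9: the blind forecast of 1.95 Å for C1-N9 at the transition state is 0.47 Å longer than the calculated value.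

B: The breaking bond?

A: On C4-C1: the forecast of 2.15 Å for C4-C1 is 0.25 Å shorter than the calculated value.

B: And the position of the transition state?

A: On that point: the blind forecast that the transition state would be late holds: this is a late transition state.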